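How close can somebody come to the barrier and the transition state of this step from the drawing alone?

Let us begin with what the forecaster could see: the structures, the bonds that change, the level and the medium. It could see no number from the calculation. So look at the same drawing, `FC(F)(F)[C:3]([CH:8]=[CH2:6])=[CH2:7].Fc1cc(F)cc(C[CH:4]=[O:1])c1>>Fc1cc(F)cc(C[C@@H:4]2[CH2:7][C:3](C(F)(F)F)=[CH:8][CH2:6][O:1]2)c1`.

The step drawn here, read from left to right, is a hetero-Diels-Alder reaction of a diene with a heterodienophile.

Partner A is `[CH2:6]=[CH:8][C:3](=[CH2:7])C(F)(F)F`, which bears C3, C6, C7 and C8, and partner B is `[O:1]=[CH:4]Cc1cc(F)cc(F)c1`, which bears O1 and C4. Read the atoms slowly. C3 bears the trifluoromethyl group and stands in the chain C7, C3, C8, C6. C4 is the carbonyl carbon, O1 is its oxygen, and a methylene links C4 to the difluorophenyl ring. Two bonds form, C7-C4 and C6-O1. The ring that closes holds O1, C4, C7, C3, C8 and C6, six atoms in all. In the drawn product C3-C8 rises to a double bond, while C7-C3, C8-C6 and C4-O1 each drop to a single bond.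

Now follow the forecast. The forecaster reasoned that the trifluoromethyl group would pull down the filled frontier orbital of the diene and weaken its pairing with the carbonyl. It judged the aldehyde to be unactivated and the difluorophenyl group to exert only a mild pull. The forecaster concluded that these points would push the barrier up. It reasoned that C4 would be the electrophilic end and would draw in the diene terminus, so C7-C4 should be the shorter forming bond. The forecaster argued that oxygen would be less polarizable and would make the weaker bond, so C6-O1 should stay clearly longer. The forecaster concluded that the transition state would be central.

Now turn to the calculation, and take one question at a time. The saddle point carries a single imaginary frequency of 540i cm-1, and along the path the bonds change in one stage.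

Start with the new bond at C4. The product holds C7-C4 at 1.53 Å at the product end of the path. The optimised saddle point has C7-C4 at 2.06 Å at the transition state. The forecast of 2.05 Å for C7-C4 came out 0.01 Å too short, which counts as a hit.

Go across the ring to the new bond at O1. The product holds C6-O1 at 1.41 Å at the product end of the path. At the saddle point the structure shows C6-O1 at 2.04 Å at the transition state. The forecast of 2.25 Å for C6-O1 came out 0.21 Å too long.

Next, ask how far the bonds have come. For this question, by bond order is meant the Wiberg bond order in the IAO basis, at B3LYP-D3(BJ)/def2-SVP. The computed structure has a bond order of 0.45 for C7-C4 at the transition state and a bond order of 0.35 for C6-O1. Within the carbon chain it has a bond order of 1.38 for C3-C8, a bond order of 1.41 for C7-C3 and a bond order of 1.48 for C8-C6. The carbonyl bond stands at a bond order of 1.46 for C4-O1. C7-C4 has made 45% of its change in bond order, and C6-O1 has made 36% of its change in bond order. For the pair, on average the two forming bonds stand at 41% of their change in bond order. The two forming bonds also show a synchronicity of 0.88 at the transition state. On the place of the saddle point along the path, the blind forecast that the transition state would be central holds: the saddle point is central.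

That leaves the energy. Here the level is ωB97M-V/def2-TZVP//B3LYP-D3(BJ)/def2-SVP in the gas phase, energies are told in electronic energy with zero-point energy and a barrier is measured from the separated molecules, save where something else is named. Beyond the saddle point the path ends at a -27.1 kcal/mol reaction energy at ωB97M-V/def2-TZVP//B3LYP-D3(BJ)/def2-SVP in the gas phase, in electronic energy with zero-point energy, between the separate, relaxed molecules of the two sides. The cost of reaching the saddle point can be split over the partners: the 25.6 kcal/mol of electronic energy to distort partner A, the 13.3 kcal/mol of electronic energy to distort partner B and the electronic interaction energy of -21.8 kcal/mol between them add up to the barrier of 17.1 kcal/mol in electronic energy above the separated molecules at B3LYP-D3(BJ)/def2-SVP in the gas phase.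

Now the height of the barrier across the methods. Keeping the structures of the saddle point and of the minima on both sides as B3LYP-D3(BJ)/def2-SVP gave them, the barrier in electronic energy with zero-point energy above the separated molecules in the gas phase is 19.2 kcal/mol at B3LYP-D3(BJ)/def2-SVP, 24.5 kcal/mol at M06-2X/6-311+G(d,p), 20.4 kcal/mol at PBE0-D3(BJ)/def2-TZVP, 22.7 kcal/mol at ωB97X-D/def2-SVP and 25.7 kcal/mol at ωB97M-V/def2-TZVP. The blind forecast of 33.0 kcal/mol for the barrier in electronic energy with zero-point energy above the separated molecules at ωB97M-V/def2-TZVP//B3LYP-D3(BJ)/def2-SVP in the gas phase came out 7.3 kcal/mol too high.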